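Which bonds have to be made and broken in this step, `CC(C)(C)c1cc[c:1](-[c:9]2[n:5][o:4][c:3](=O)[o:6]2)cn1>>CC(C)(C)c1cc[c:1]([N:5]=[C:9]=[O:6])cn1.O=[C:3]=[O:4]`? As drawn, from left to right, this step is a loss of carbon dioxide from a dioxazolone to an isocyanate (the Lossen type). One bond has to be made, C1-N5, and three have to be broken: C1-C9, N5-O4 and C3-O6.

What do you see in the reactant? A pyridine ring carries two substituents. A tert-butyl group stands on the ring carbon next to the ring nitrogen, and C1, para to that carbon, bears a five-membered heterocycle through C9. Walk round that heterocycle with me: C9, N5, O4, C3, O6, and back to C9. That makes three heteroatoms and two carbons in the ring. C9 is double-bonded to N5 and single-bonded to O6, and its third partner is C1. C3 is bonded to O4 and O6 and also carries a carbonyl oxygen outside the ring. Neither N5 nor C9 bears a hydrogen.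

What has to happen at these atoms? C1-C9 breaks and C1-N5 forms, so the pyridine carbon exchanges C9 for N5 as its partner. N5-O4 and C3-O6 break as well, and the heterocycle is gone. What remains are two molecules. In the isocyanate `CC(C)(C)c1cc[c:1]([N:5]=[C:9]=[O:6])cn1`, C1 now bears N5, and C9 ends the chain with O6, as C9-O6 rises to a double bond. In `O=[C:3]=[O:4]`, C3 holds its carbonyl oxygen and O4, as O4-C3 rises to a double bond. Apart from C1, the pyridine ring and the tert-butyl group take no part in these changes.

Geometries from B3LYP-D3(BJ)/def2-SVP; on them electronic energies in the gas phase, barriers from the reactant at its lowest located minimum. This step's barrier is 41.8 kcal/mol at B3LYP-D3(BJ)/def2-SVP and 44.5 kcal/mol at ωB97M-V/def2-TZVP: it moves by +2.7 kcal/mol. Among the 132 steps of its class computed alike the median move is +3.4 kcal/mol; between +2.7 kcal/mol and +4.7 kcal/mol lie eight of ten: this step lies at the lower edge of that span. In eight of ten or more of these steps the class's median, added to the barrier at B3LYP-D3(BJ)/def2-SVP, gave the barrier at ωB97M-V/def2-TZVP to within 1.3 kcal/mol: on a next step of the class computed alike allow for that much. For this step the sum is 45.2 kcal/mol and the barrier at ωB97M-V/def2-TZVP 44.5 kcal/mol: 0.7 kcal/mol apart, within the allowance.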